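`O=[C:4]=[CH:8]/[CH:5]=[C:7](/c1ccc(F)cc1)[CH:3]=[CH2:2]`

A: C4-C2 is the one bond that has to be made in `O=[C:4]=[CH:8]/[CH:5]=[C:7](/c1ccc(F)cc1)[CH:3]=[CH2:2]>>O=[C:4]1[CH2:2][CH:3]=[C:7](c2ccc(F)cc2)[CH:5]=[CH:8]1`, and no bond is broken outright. C4-C8 drops to a single bond, C5-C7 drops to a single bond and C3-C2 drops to a single bond. C8-C5 rises to a double bond and C7-C3 rises to a double bond.

A: The step drawn here, read from left to right, is a six-electron ring closure of a dienylketene to a cyclohexa-2,4-dienone.

B: What is open, then? How high is the saddle point of this step, and how does that height move with the kind of energy, the level and the medium?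

A: Energies are given in electronic energy at ωB97M-V/def2-TZVP//B3LYP-D3(BJ)/def2-SVP in the gas phase, unless something else is named, and a barrier is counted from the minimum at the reactant end of the path. The calculation places the saddle point at a barrier of 10.7 kcal/mol in electronic energy above the minimum at the reactant end of the path at ωB97M-V/def2-TZVP//B3LYP-D3(BJ)/def2-SVP in the gas phase.

B: What does zero-point energy do to it?

A: With it the step has a barrier of 10.6 kcal/mol in electronic energy with zero-point energy above the minimum at the reactant end of the path at ωB97M-V/def2-TZVP//B3LYP-D3(BJ)/def2-SVP in the gas phase.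

B: And enthalpy?

A: The step then carries a barrier of 9.9 kcal/mol in enthalpy above the minimum at the reactant end of the path at ωB97M-V/def2-TZVP//B3LYP-D3(BJ)/def2-SVP in the gas phase.

B: Free energy?

A: With harmonic vibrations the step shows a barrier of 11.8 kcal/mol in free energy (harmonic, 1 atm) above the minimum at the reactant end of the path at ωB97M-V/def2-TZVP//B3LYP-D3(BJ)/def2-SVP in the gas phase.

B: What does the treatment of low modes mean here?

A: The treatment after Grimme gives each vibration an entropy between that of a harmonic oscillator and that of a free rotor, the softer the vibration the closer to the rotor, while zero-point energy and enthalpy stay harmonic. With it the saddle point stands at a barrier of 11.5 kcal/mol in free energy (low modes after Grimme, 1 atm) above the minimum at the reactant end of the path at ωB97M-V/def2-TZVP//B3LYP-D3(BJ)/def2-SVP in the gas phase.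

B: And the standard state?

A: Taken to the other standard state, the harmonic treatment gives a barrier of 11.8 kcal/mol in free energy (harmonic, 1 M) above the minimum at the reactant end of the path at ωB97M-V/def2-TZVP//B3LYP-D3(BJ)/def2-SVP in the gas phase, and the low-mode treatment gives a barrier of 11.5 kcal/mol in free energy (low modes after Grimme, 1 M) above the minimum at the reactant end of the path at ωB97M-V/def2-TZVP//B3LYP-D3(BJ)/def2-SVP in the gas phase.

B: Same geometries, other levels: what do they give?

A: The barrier in electronic energy above the minimum at the reactant end of the path in the gas phase, always with the saddle point and the minima on both sides as optimised at B3LYP-D3(BJ)/def2-SVP, comes to 6.8 kcal/mol at B3LYP-D3(BJ)/def2-SVP, 9.6 kcal/mol at M06-2X/6-31G(d), 10.7 kcal/mol at ωB97X-D/def2-TZVP and 10.7 kcal/mol at ωB97M-V/def2-TZVP.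

B: And each against the level of the geometry itself?

A: In electronic energy in the gas phase, the change from B3LYP-D3(BJ)/def2-SVP to M06-2X/6-31G(d)//B3LYP-D3(BJ)/def2-SVP raises the barrier, counted from the minimum at the reactant end of the path, by 2.7 kcal/mol. In electronic energy in the gas phase, the change from B3LYP-D3(BJ)/def2-SVP to ωB97X-D/def2-TZVP//B3LYP-D3(BJ)/def2-SVP raises the barrier, counted from the minimum at the reactant end of the path, by 3.9 kcal/mol.

B: What does a continuum solvent do?

A: Going from the gas phase to a conductor-like polarizable continuum model of acetonitrile at B3LYP-D3(BJ)/def2-SVP, in electronic energy, moves the barrier, counted from the minimum at the reactant end of the path, by 0.5 kcal/mol, which counts as about the same, and going from the gas phase to the SMD (solvation model based on density) continuum model of acetonitrile at B3LYP-D3(BJ)/def2-SVP, in electronic energy, moves the barrier, counted from the minimum at the reactant end of the path, by 0.7 kcal/mol, which counts as about the same. Going from the gas phase to a conductor-like polarizable continuum model of toluene at B3LYP-D3(BJ)/def2-SVP, in electronic energy, moves the barrier, counted from the minimum at the reactant end of the path, by 0.3 kcal/mol, which counts as about the same, and going from the gas phase to the SMD (solvation model based on density) continuum model of toluene at B3LYP-D3(BJ)/def2-SVP, in electronic energy, moves the barrier, counted from the minimum at the reactant end of the path, by 0.5 kcal/mol, which counts as about the same.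

B: Where does the step lead?

A: The step has a -28.4 kcal/mol reaction energy in electronic energy between the minima at the two ends of the path at B3LYP-D3(BJ)/def2-SVP in the gas phase. It has a -28.9 kcal/mol reaction energy in electronic energy between the minima at the two ends of the path at ωB97M-V/def2-TZVP//B3LYP-D3(BJ)/def2-SVP in the gas phase.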